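Read from the drawing, `O=[c:5]1[o:3][c:7](-c2ccc(-c3ccoc3)o2)[n:9][s:1]1>>O=[C:5]=[O:3].c1cc(-c2ccc([C:7]#[N+:9][S-:1])o2)co1` has an exocyclic oxygen on C5 and, on C7, a furan ring attached through a carbon next to its own oxygen. The step drawn here, read from left to right, is a loss of carbon dioxide from a 1,3,4-oxathiazol-2-one to a nitrile sulfide.

The reactant is one molecule. Its central heterocycle is a five-membered ring of one sulfur, one nitrogen, one oxygen and two carbons. The furan ring on that heterocycle carries a second furan ring at its other carbon next to oxygen, and this second ring is joined through a carbon one atom removed from its oxygen. Within the heterocycle, C5 is the carbonyl carbon, bonded to S1 and O3, while C7 is bonded to O3 and N9. The reactant carries no formal charge.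

Two bonds break, C7-O3 and S1-C5, and the ring opens at both. No pair of atoms is bonded on the product side that was not bonded in the reactant. Two molecules stand on that side. One is carbon dioxide, made up of C5, O3 and the exocyclic oxygen: C5-O3 rises to a double bond. The other is the nitrile sulfide, in which C7 bears the furan pair and C7-N9 is drawn as a triple bond. In this molecule S1 is a terminal atom with a formal negative charge, and N9 has a formal positive charge.

Both reaction energies are differences between the separate, relaxed molecules of the two sides, product side less reactant side; the level is B3LYP-D3(BJ)/def2-SVP in the gas phase, for geometries and harmonic frequencies too; the class is one in which one molecule becomes two; each species counts as an ideal gas at 1 atm, 298.15 K. For this step the calculation gives a reaction energy of 13.2 kcal/mol in electronic energy and of -0.7 kcal/mol in free energy: its correction is -13.9 kcal/mol. One molecule ends as two, so vibration has turned into free motion: the entropy term alone comes to -12.6 kcal/mol; zero-point energy and thermal enthalpy make up the other -1.3 kcal/mol of the correction. Over 8,144 computed steps of every class in which one molecule becomes two (up to 24 non-hydrogen atoms), the median of the corrections is -15.1 kcal/mol and four in five fall between -17.1 kcal/mol and -13.3 kcal/mol; where no class is known, take 15.1 kcal/mol off the electronic reaction energy and keep a margin of 2.0 kcal/mol. That margin comes from the steps counted, most of which lose a small molecule, and does not hold for every class: many steps that split a molecule take off about 18 kcal/mol. Set apart as this class, 261 counted steps show a median correction of -14.0 kcal/mol, with -14.4 kcal/mol to -13.8 kcal/mol for four in five; this step lies inside that range. The class's rule gives a further step's reaction energy in free energy as its electronic reaction energy less 14.0 kcal/mol, give or take 0.4 kcal/mol, that range's farthest reach from its median; a margin here is on the correction alone, not on the reaction energy's own accuracy. For this step the count of molecules alone leads to -1.9 kcal/mol, the calculation to -0.7 kcal/mol: a gap of 1.2 kcal/mol, inside the count's margin of 2.0 kcal/mol. The class's rule yields 13.2 kcal/mol less 14.0 kcal/mol, that is -0.8 kcal/mol, and leaves 0.1 kcal/mol to the computed -0.7 kcal/mol: inside the class's margin of 0.4 kcal/mol; the nearer estimate is the class's. On the same geometries ωB97M-V/def2-TZVP gives this step an electronic reaction energy of +21.8 kcal/mol. In free energy that makes +7.9 kcal/mol, so the sign there depends on the level.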